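How high is the barrier here? I turn to the drawing. `C[O:4][C:1]1([c:2]2cc(F)cc(OCc3ccc4oc(=O)ccc4c3)c2)[CH2:3][CH2:7][O:6][CH2:5][CH2:8]1` I start with the saturated ring. It runs C3-C7-O6-C5-C8-C1 and closes back on C3. O6 is its only ring heteroatom. C3, C7, C5 and C8 are all methylene carbons. C1 stands opposite O6, and it carries no hydrogen. Both energies and geometries were taken from the neural network potential OrbMol v2. I sketch the ring with C1 at one tip and O6 at the other. C1 holds both substituents. O4 bears a methyl group and makes a methoxy arm. C2 opens an aromatic ring, and that ring has a fluorine at one meta position and an ether at the other. The ether runs through a methylene to a coumarin. All of that hangs from C1 and lies outside the moving chain. The step is a tetrahydropyran ring leaving its chair. No bond forms or breaks, and the start and end share a single drawing. The drawing leaves the shape open. Which of O4 and C2 stands axial at the start? O4 on C1 is axial and C2 on C1 is equatorial in the starting chair. Is this chair the floor of the whole ring system? The path starts from this chair, which need not be the lower one. What shape waits at the end of the step? The ring starts as a chair and ends as a twist-boat. How puckered is the ring on the way? At the top the total pucker of the ring comes to 0.58 Å; it is 0.57 Å in the chair and 0.75 Å in the twist-boat. That settles the shape at each point. The potential imitates ωB97M-V with def2-TZVPD. Now I turn to the energies. Counting starts at the starting minimum, with gas-phase electronic energy, save where noted. From the chair to the top I count a 10.9 kcal/mol barrier in electronic energy. The path began from one starting conformer. The same climb carries a barrier of 10.7 kcal/mol in free energy at 298 K, low modes treated after Grimme. The step ends 6.8 kcal/mol above its start in electronic energy. The free energy of the step at 298 K comes to 6.3 kcal/mol. From the twist-boat I read a return barrier of 4.1 kcal/mol in electronic energy. The step stops before the opposite chair, which was not calculated.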